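A: Here is the step as drawn: `O[C@H]1CC[C@@H]([CH:6]NS(c2ccc(cc2)-c2ccc(cc2)OC)(=O)=O)C=C1.C([CH:8]=[CH2:2])(OC)=O>>C(=O)([CH:8][CH2:2][C@@H:6](NS(=O)(c1ccc(cc1)-c1ccc(cc1)OC)=O)[C@H]1C=C[C@@H](O)CC1)OC`. C6 carries one hydrogen, the sulfonamide nitrogen and a carbon of the cyclohexene ring, and that ring bears a hydroxyl group.

B: And the alkene partner?

A: C2 is its methylene end. C8 carries one hydrogen and the ester group.

B: Which bonds change?

A: C6-C2 forms, and C2-C8 becomes single. No bond breaks as drawn. In the product, C8 is the radical carbon, and the ester group sits on it.

In kind, the step is an attack of a carbon radical on an alkene with an acceptor group.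

B: Then the open questions concern the transition state. How far apart are C6 and C2 there? How long is C2-C8 at that point?

A: The optimised transition state has C6-C2 of length 2.30 Å at the saddle point, with C2-C8 measuring 1.35 Å at the saddle point.

B: What does C2-C8 measure on either side of it, and what does the new bond measure in the product?

A: The computation returns C2-C8 measuring 1.33 Å at the reactant end of the path and C2-C8 measuring 1.48 Å at the product end. The new bond comes to C6-C2 measuring 1.54 Å at the path's product end.

B: Now the energies. How high does the barrier lie, and where does the step finish?

A: Energies are gas-phase free energy (298 K, 1 atm, Grimme's treatment of low modes), measured from the complex of the two partners. OrbMol v2 (a neural network potential) supplied the geometries and energies. On that footing, this step has a barrier of 5.6 kcal/mol. The barrier starts from one arrangement and conformer of the partners, and a lower one is not ruled out.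

B: And the overall balance?

A: The step comes out with a reaction energy of -19.7 kcal/mol, between the two end minima. The potential was trained to match ωB97M-V/def2-TZVPD.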